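As drawn in `C[C@@H]1[C@@H](S(C)(=O)=O)[C@H:7]2[CH:4]=[CH:5][C@@H:3]1[C:6](=O)[O:2]2>>O=[C:6]=[O:2].C[C@@H]1[C@@H](S(C)(=O)=O)[CH:7]=[CH:4][CH:5]=[CH:3]1`, a methylsulfonyl group stands on the ring carbon bonded to C7, and a methyl group stands on the ring carbon bonded to C3; these two substituted carbons are bonded to each other. C7 carries one hydrogen and the ring oxygen O2, while C3 carries one hydrogen and the carbonyl carbon C6. O2 and C6 are bonded to each other, and the lactone they form links C7 to C3. The two remaining ring positions, C4 and C5, share a double bond, with C4 bonded to C7 and C5 bonded to C3.

In the reaction, the C3-C6 bond breaks and the C7-O2 bond breaks, and C6 departs with O2 and its carbonyl oxygen as carbon dioxide, in which O2-C6 rises to a double bond. The ring that is left has six carbon atoms. In it, C3-C5 rises to a double bond, C4-C7 rises to a double bond, and C5-C4 drops to a single bond, which gives a conjugated diene running from C7 to C3. Each of C3 and C7 now bears one hydrogen and a double bond within the ring.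

We have computed 42 reactions of this reaction's class ourselves and counted them into a card (a summary in numbers, counted over reactions of one class); as drawn, each of them is a retro-Diels-Alder loss of carbon dioxide from the bicyclic adduct of a 2-pyrone and an alkene; they all start from the adduct of a 2-pyrone and an (E)-1,2-disubstituted alkene. Electronic energies throughout, at ωB97M-V/def2-TZVP//B3LYP-D3(BJ)/def2-SVP in the gas phase; barriers are measured from the minimum at the reactant end of the path. With 38.3 kcal/mol as their median, eight of ten of the card's barriers fall between 35.5 kcal/mol and 39.2 kcal/mol. Tried on its own members, each left out in turn, the median of the others misses the calculated barrier by 1.2 kcal/mol on the mean; 76% of these estimates lie within two kcal/mol. Estimated from the other members alone, this reaction's barrier is 38.3 kcal/mol. Calculated, this reaction's barrier is 38.8 kcal/mol. Held against the range that eight in ten of the card's barriers fill, this barrier lies inside it. The estimate missed by 0.5 kcal/mol, too low; that is smaller than the card's mean error of 1.2 kcal/mol. At the saddle point, C3-C6 spans 1.77 Å to 1.89 Å over the card's middle eight tenths, is estimated at 1.79 Å and calculated at 1.76 Å; C7-O2 spans 2.08 Å to 2.22 Å over the card's middle eight tenths, is estimated at 2.18 Å and calculated at 2.19 Å.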